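`C[c:9]1o[c:6](C)[cH:5][cH:2]1.[CH2:4]=[CH2:3]`

I start with the ring in which the bonds change. Six atoms make it up: C9, C2, C5 and C6 from `C[c:9]1o[c:6](C)[cH:5][cH:2]1`, C3 and C4 from `[CH2:4]=[CH2:3]`. I walk round it. C9-C4 forms. C6-C3 forms. That makes two new bonds, one at each methyl-bearing carbon next to the oxygen. Inside the furan part, C9-C2 drops to a single bond, and C5-C6 drops to a single bond. Between them, C2-C5 rises to a double bond. In the ethene part, C4-C3 drops to a single bond. The oxygen stays bonded to C9 and C6 and ends as a bridge. The product is `C[C@]12C=C[C@](C)(CC1)O2`.

Good. The step is clear from the drawing. Now the questions. How high is the barrier? From which starting point do I count it? What does each level of theory say for the same geometries?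

I need a convention before any energy. I fix it here: unless something else is named, an energy here is an electronic energy at ωB97M-V/def2-TZVP on geometries from B3LYP-D3(BJ)/def2-SVP in the gas phase, and a barrier is counted from the separated molecules.

With that fixed, I take the saddle point. The calculation gives a barrier in electronic energy above the separated molecules at ωB97M-V/def2-TZVP//B3LYP-D3(BJ)/def2-SVP in the gas phase that comes to 22.8 kcal/mol.

Next, the starting point of the count. Two molecules can meet and form a complex on the way to the saddle point. That complex is a second zero. Counting from it, I find a barrier in electronic energy above the complex of the two partners at ωB97M-V/def2-TZVP//B3LYP-D3(BJ)/def2-SVP in the gas phase that comes to 25.7 kcal/mol. Same saddle point, another number, both correct.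

How does the other zero look at the level that produced the geometries? There, counted from the complex of the two partners the barrier in electronic energy at B3LYP-D3(BJ)/def2-SVP in the gas phase is 3.8 kcal/mol higher than counted from the separated molecules. The depth of the complex is no sharp number here: in a double-zeta basis close partners borrow each other's basis functions, and that lowers both the complex and the transition state by a few kcal/mol against the separated molecules.

Now the level of theory. I keep the geometries and change only the method for the energy. Side by side: keeping the structures of the saddle point and of the minima on both sides as B3LYP-D3(BJ)/def2-SVP gave them, the barrier in electronic energy above the separated molecules in the gas phase is 19.7 kcal/mol at B3LYP-D3(BJ)/def2-SVP, 23.2 kcal/mol at B3LYP-D3(BJ)/def2-TZVP, 16.1 kcal/mol at PBE0-D3(BJ)/def2-SVP, 21.6 kcal/mol at ωB97X-D/def2-SVP and 22.8 kcal/mol at ωB97M-V/def2-TZVP.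

I take the shifts one by one, always against the level of the geometry. One functional, another basis: set against B3LYP-D3(BJ)/def2-SVP, B3LYP-D3(BJ)/def2-TZVP//B3LYP-D3(BJ)/def2-SVP raises the barrier, counted from the separated molecules, by 3.4 kcal/mol, both in electronic energy in the gas phase. Another functional: set against B3LYP-D3(BJ)/def2-SVP, PBE0-D3(BJ)/def2-SVP//B3LYP-D3(BJ)/def2-SVP lowers the barrier, counted from the separated molecules, by 3.6 kcal/mol, both in electronic energy in the gas phase. And a third functional: set against B3LYP-D3(BJ)/def2-SVP, ωB97X-D/def2-SVP//B3LYP-D3(BJ)/def2-SVP raises the barrier, counted from the separated molecules, by 1.9 kcal/mol, both in electronic energy in the gas phase.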